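I look at the step as drawn: `C[CH:2]=[N+:9]=[N-:7].Clc1ccc(C[C:3]#[CH:5])cc1>>C[C@@H:2]1[N:9]=[N:7][CH:5]=[C:3]1Cc1ccc(Cl)cc1`. Two bonds have to form, C2-C3 and N7-C5. No bond has to break outright. C2-N9 drops to a single bond. C3-C5 is a triple bond on the left and a double bond on the right. The product holds a ring of five atoms: C2, N9, N7, C5 and C3. The methyl group stays on C2. The chlorophenylmethyl group stays on C3.

The step drawn here, read from left to right, is a 1,3-dipolar cycloaddition of a diazo compound to an alkyne.

I need a saddle point for this. The saddle point and the minima on both sides were optimised at B3LYP-D3(BJ)/def2-SVP. At the saddle point the reacting atoms form a ring of five atoms. Every other level is a single point on those geometries. I have three questions. How high is the barrier at the geometry's own level? What does each other level give for this saddle point? How far does each of them stand from the geometry's own number?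

I fix my convention now: barriers are counted from the separated molecules; unless something else is named they are given in electronic energy, in the gas phase, at B3LYP-D3(BJ)/def2-SVP. I start at home, where the calculation gives a barrier above the separated molecules, in electronic energy at B3LYP-D3(BJ)/def2-SVP in the gas phase that comes to 10.5 kcal/mol. I take the other levels by name, one after another. The same saddle point carries a barrier above the separated molecules, in electronic energy at B3LYP/6-31G(d)//B3LYP-D3(BJ)/def2-SVP in the gas phase that comes to 17.1 kcal/mol. I go to the next name on my list and find a barrier above the separated molecules, in electronic energy at PBE0-D3(BJ)/def2-TZVP//B3LYP-D3(BJ)/def2-SVP in the gas phase that comes to 11.7 kcal/mol. Then I turn to a barrier above the separated molecules, in electronic energy at M06-2X/6-311+G(d,p)//B3LYP-D3(BJ)/def2-SVP in the gas phase that comes to 13.2 kcal/mol. My last name brings a barrier above the separated molecules, in electronic energy at ωB97X-D/def2-TZVP//B3LYP-D3(BJ)/def2-SVP in the gas phase that comes to 15.7 kcal/mol.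

Now the other end of the step. What separates the two sides once the ring has closed? At home, the calculation finds a reaction energy of -57.0 kcal/mol between the separate, relaxed molecules of the two sides, in electronic energy at B3LYP-D3(BJ)/def2-SVP in the gas phase. I keep my order of levels, and the next entry is a reaction energy of -53.9 kcal/mol between the separate, relaxed molecules of the two sides, in electronic energy at B3LYP/6-31G(d)//B3LYP-D3(BJ)/def2-SVP in the gas phase. Then I write down a reaction energy of -62.2 kcal/mol between the separate, relaxed molecules of the two sides, in electronic energy at PBE0-D3(BJ)/def2-TZVP//B3LYP-D3(BJ)/def2-SVP in the gas phase. I continue with a reaction energy of -57.1 kcal/mol between the separate, relaxed molecules of the two sides, in electronic energy at M06-2X/6-311+G(d,p)//B3LYP-D3(BJ)/def2-SVP in the gas phase. I close this list with a reaction energy of -58.4 kcal/mol between the separate, relaxed molecules of the two sides, in electronic energy at ωB97X-D/def2-TZVP//B3LYP-D3(BJ)/def2-SVP in the gas phase.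

That leaves my third question, and I return to the barrier. I measure each level against home, in the same order. To begin with, in electronic energy in the gas phase, the change from B3LYP-D3(BJ)/def2-SVP to B3LYP/6-31G(d)//B3LYP-D3(BJ)/def2-SVP raises the barrier, counted from the separated molecules, by 6.6 kcal/mol. Next, in electronic energy in the gas phase, the change from B3LYP-D3(BJ)/def2-SVP to PBE0-D3(BJ)/def2-TZVP//B3LYP-D3(BJ)/def2-SVP raises the barrier, counted from the separated molecules, by 1.2 kcal/mol. Then, in electronic energy in the gas phase, the change from B3LYP-D3(BJ)/def2-SVP to M06-2X/6-311+G(d,p)//B3LYP-D3(BJ)/def2-SVP raises the barrier, counted from the separated molecules, by 2.7 kcal/mol. Finally, in electronic energy in the gas phase, the change from B3LYP-D3(BJ)/def2-SVP to ωB97X-D/def2-TZVP//B3LYP-D3(BJ)/def2-SVP raises the barrier, counted from the separated molecules, by 5.2 kcal/mol.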